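Let us put the acetyl member on the board: `CC(=O)/[CH:9]=[CH:1]/[CH:5]=[CH2:8].Fc1cc(F)cc([CH:3]=[O:2])c1>>CC(=O)[C@@H:9]1[CH:1]=[CH:5][CH2:8][C@@H:3](c2cc(F)cc(F)c2)[O:2]1`. The aldehyde `[O:2]=[CH:3]c1cc(F)cc(F)c1` is the same partner in all four members. Its carbonyl carbon C3 carries one hydrogen and the ring with two fluorines, and its oxygen is O2. The diene runs C9, C1, C5, C8. C8 is a bare methylene end, C1 and C5 each carry one hydrogen, and all the variety sits on C9.

Two bonds form, C8-C3 and C9-O2. C3-O2 drops to a single bond. Along the chain, C1-C9 and C8-C5 each drop to a single bond, while C5-C1 rises to a double bond. The product `CC(=O)[C@@H:9]1[CH:1]=[CH:5][CH2:8][C@@H:3](c2cc(F)cc(F)c2)[O:2]1` is a six-membered ring holding one oxygen, O2, and the varied group stays on C9, right beside that oxygen. At the transition state the reacting atoms form a ring of six atoms in every member.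

Now the four dienes: the acetyl member `[CH2:8]=[CH:5]/[CH:1]=[CH:9]/C(C)=O`, the methyl member `[CH2:8]=[CH:5]/[CH:1]=[CH:9]/C`, the fluoro member `[CH2:8]=[CH:5]/[CH:1]=[CH:9]/F` and the methylthio member `[CH2:8]=[CH:5]/[CH:1]=[CH:9]/SC`. We can sort them by the atom that touches C9. In two of them it is carbon. In the acetyl member that carbon bears a carbonyl oxygen and a methyl group, and in the methyl member it bears three hydrogens. The fluoro member has fluorine directly on C9. The methylthio member has sulfur there, with a methyl group beyond it.

The forecaster reasoned from these drawings alone. It reasoned that the aldehyde carbon would call for a diene made electron-rich at C8, the end that meets C3. It thought that a donor on C9 would push density through the diene toward that far end. It judged that the sulfur lone pair would make methylthio the strongest donor of the four and give the lowest barrier. Methyl should come next as a weaker donor. Fluoro should come third, since its strong pull by induction should offset its weak donation. The acetyl group should withdraw electrons from the diene and should face the highest barrier.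

We need one convention before any energy appears: unless something else is named, an energy here is an electronic energy at ωB97M-V/def2-TZVP on geometries from B3LYP-D3(BJ)/def2-SVP in the gas phase and a barrier is counted from the separated molecules. The members are compared by their exo transition states, and the endo ones are left out.

On to the barriers: the blind forecast that the barriers would rise in the order the methylthio member, the methyl member, the fluoro member and the acetyl member holds as far as the calculation tells them apart: in rising order of the barrier in electronic energy above the separated molecules at ωB97M-V/def2-TZVP//B3LYP-D3(BJ)/def2-SVP in the gas phase: the methylthio member, 20.7 kcal/mol; the fluoro member, 22.4 kcal/mol, and the methyl member, 22.4 kcal/mol, about the same; the acetyl member, 26.1 kcal/mol. Across the series that makes a range of 5.4 kcal/mol between the lowest and the highest value of the barrier in electronic energy above the separated molecules at ωB97M-V/def2-TZVP//B3LYP-D3(BJ)/def2-SVP in the gas phase in the series. Beside it we can set a range of 4.9 kcal/mol between the lowest and the highest value of the barrier in electronic energy above the separated molecules at B3LYP-D3(BJ)/def2-SVP in the gas phase in the series.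

What do the transition states look like? We fix our terms for that: by bond order is meant the Wiberg bond order in the IAO basis, by charge the IAO charge, at B3LYP-D3(BJ)/def2-SVP. We start with the bond that grows from the methylene end. In rising order of the length of C8-C3 at the transition state: the methylthio member, 1.97 Å; the acetyl member, 2.03 Å; the methyl member, 2.08 Å; the fluoro member, 2.13 Å. And the C8-C3 distance at the transition state, beside the barrier? Among the four members, in three of the five pairs that differ in both, the lower barrier in electronic energy above the separated molecules at ωB97M-V/def2-TZVP//B3LYP-D3(BJ)/def2-SVP in the gas phase goes with the shorter C8-C3 distance at the transition state, in the other two with the longer: the two do not go one way together. The other forming bond is C9-O2. Here the calculation has C9-O2 at 2.10 Å at the transition state of the methylthio member and C9-O2 at 2.00 Å at the transition state of the acetyl member. The remaining two optimised structures have C9-O2 at 1.99 Å at the transition state of the methyl member and C9-O2 at 1.96 Å at the transition state of the fluoro member. For the sulfur compound we can add that C8-C3 is further along than C9-O2 at the transition state of the methylthio member. Along the path, the transition state of the methylthio member is central, the transition state of the acetyl member is central and the transition state of the methyl member is central. The transition state of the fluoro member is early.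

Now the charges, beginning on the carbon that bears the varied group. In rising order of the charge on C9 at the transition state: the methylthio member, -0.12 e; the acetyl member, -0.03 e; the methyl member, 0.05 e; the fluoro member, 0.31 e. And the charge on C9 at the transition state, beside the barrier? Among the four members, in three of the five pairs that differ in both, the lower barrier in electronic energy above the separated molecules at ωB97M-V/def2-TZVP//B3LYP-D3(BJ)/def2-SVP in the gas phase goes with the more negative charge on C9 at the transition state, in the other two with the more positive: the two do not go one way together. The aldehyde oxygen is O2. In rising order of the charge on O2 at the transition state: the methylthio member, -0.49 e; the acetyl member, -0.45 e, and the methyl member, -0.45 e, and the fluoro member, -0.44 e, about the same.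

That leaves the two ends of the reaction, the separate molecules on each side. In rising order of the reaction energy in electronic energy between the separate, relaxed molecules of the two sides at ωB97M-V/def2-TZVP//B3LYP-D3(BJ)/def2-SVP in the gas phase: the fluoro member, -34.3 kcal/mol; the methylthio member, -28.3 kcal/mol; the methyl member, -25.9 kcal/mol; the acetyl member, -23.4 kcal/mol. Does the reaction energy go along with the barrier here? Among the four members, in four of the five pairs that differ in both, the lower barrier in electronic energy above the separated molecules at ωB97M-V/def2-TZVP//B3LYP-D3(BJ)/def2-SVP in the gas phase goes with the lower reaction energy between the separate, relaxed molecules of the two sides, in the other one with the higher.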